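How high is the barrier when a ruthenium hydride complex delivers its hydrogens to an aromatic aldehyde? The step, with a pyrrole carbaldehyde as the acceptor and a ruthenium amine hydride as the donor, reads `CN(c1ccncc1)n1ccc([CH:5]=[O:2])c1.[RuH:4]<-1<-2<-3<-4<-56(<-[cH]7[cH]5[cH]1[cH]4[cH]2[cH]37)<-[NH2:6]CC[N]6S(=O)(C)=O>>CN(c1ccncc1)n1ccc([CH2:5][OH:2])c1.[Ru:4]<-1<-2<-3<-4<-56(<-[cH]7[cH]1[cH]5[cH]2[cH]3[cH]74)[N](CC[NH:6]6)S(C)(=O)=O`. The step is a transfer of two hydrogens, one from ruthenium and one from nitrogen, to a carbonyl group. In the aldehyde, C5 carries O2 and is bonded to a carbon of the pyrrole ring, and the ring nitrogen bears an amino group substituted with methyl and pyridyl. Both energies and geometries were taken from OrbMol v2, which is a neural network potential. At the start Ru4 holds benzene and a mesylated ethylenediamine. Ru4 carries H4, and N6 is the amine nitrogen of the diamine, bearing H6 and another hydrogen, which stays in place. The methanesulfonyl group sits on the other nitrogen of the diamine. In the drawing C5-H4 and O2-H6 form while Ru4-H4 and N6-H6 break. The drawn product is an alcohol, with a hydroxymethyl group on the pyrrole ring, and the metal remains bonded to benzene, to N6 and to the sulfonamide nitrogen.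

The drawing leaves several matters open. Do the partners stay apart or together along the path? At the start and at the end the two molecules lie together as one complex. Which way does the aldehyde lie against the complex? The aromatic ring on C5 faces the ring ligand of Ru4, and the opposite arrangement was not computed. How far has the hydride travelled at the top of the path? At the saddle point C5-H4 stands at 1.21 Å, and Ru4-H4 is 1.95 Å in the transition state. How far has the proton travelled there? At the transition state O2-H6 measures 1.31 Å, and N6-H6 is 1.19 Å at the saddle. How straight are the paths of the moving hydrogens? The angle Ru4-H4-C5 is 147° at the saddle point, and the angle N6-H6-O2 is 168° in the transition state. What becomes of the carbonyl group and of the link between metal and nitrogen? O2-C5 stands at 1.33 Å in the transition state, and Ru4-N6 is 2.08 Å in the transition structure. How does this geometry read as a whole? At the saddle point the hydride lies nearer to carbon than to the metal but still bridges both, and the proton is on the move. Bond lengths at the start and the end are left out, as too few were checked. Does the transfer happen in a single stage? A stop on the way, at an ion pair in which only the hydride has moved, is not ruled out by this method, and it would mean a second saddle point.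

The energies complete the account. OrbMol v2 imitates ωB97M-V/def2-TZVPD; a small network taught at that level on like steps corrected its electronic energies. Zero-point energy is missing from the electronic energies, while a hydrogen moves in this step. The scale is gas-phase electronic energy, from the starting form. The step crosses a saddle point 15.9 kcal/mol above the start. The start is one located arrangement of the partners, in one conformer, which need not be the lowest. The end lies 2.2 kcal/mol above the start. This is one step of the cycle, from a complex taken as already formed.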